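Which bonds change in this step, and what barrier does it carry at each of two kinds of calculation, set beside the other steps of its class?

On the left of `C/[N:6]=[C:4](\c1ccncc1)[O:3][C:1](C)=O>>C[N:6]([C:4](c1ccncc1)=[O:3])[C:1](C)=O`, N6 carries a methyl group, C4 carries a pyridine ring, joined through the ring carbon opposite the ring nitrogen, and C1 carries a methyl group and a carbonyl oxygen. As drawn, from left to right, this step is a Mumm rearrangement.

The reactant is one neutral molecule with no formal charges. N6 is doubly bonded to C4, and the double bond is drawn with the methyl group on N6 trans to O3. C4 bears three groups: N6, O3 and the pyridine ring. O3 links C4 to C1 by two single bonds, and C1 is the carbon of an acetyl group. The four reacting atoms form the chain N6, C4, O3, C1, with N6 and C1 at its ends.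

One bond forms, one breaks and two change their order. N6-C1 forms, joining the ends of the chain. O3-C1 breaks, which detaches the acetyl group from oxygen. C4-O3 rises to a double bond, and C4-N6 drops to a single bond. The pyridine ring and both methyl groups keep all their bonds, and reactant and product are isomers.

What is new in the product is a nitrogen with three carbons on it: the methyl group, C1 and C4. It thus carries two acyl groups, and O3 is now the carbonyl oxygen of C4.

Counted from the reactant at its lowest located minimum: electronic energies, gas phase, geometries from B3LYP-D3(BJ)/def2-SVP throughout. From M06-2X/def2-TZVP to ωB97M-V/def2-TZVP this step's barrier goes from 21.9 kcal/mol to 19.8 kcal/mol: by -2.1 kcal/mol. In its class, 51 steps computed alike, the same change comes to -2.5 kcal/mol in the median and to between -2.9 kcal/mol and -2.1 kcal/mol in eight of ten: this step lies at the upper edge of that span. A next step of this class computed alike: its barrier at M06-2X/def2-TZVP plus the class's median, give or take 0.4 kcal/mol, is what to expect at ωB97M-V/def2-TZVP: it held in eight of ten or more of these steps. This step's own sum, 19.4 kcal/mol, misses its barrier at ωB97M-V/def2-TZVP by 0.4 kcal/mol: within the allowance; with nothing added the two barriers lie 2.1 kcal/mol apart; this step is one of the 51 steps counted.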